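The four-membered ring of `CO[C:7]1=[C:6](OC)[C@H:4]([Si](C)(C)C)[C:2]1=O` carries a carbonyl oxygen on C2, a hydrogen and a trimethylsilyl group on C4, and one methoxy group each on C6 and C7. Drawn in full, the reaction is `CO[C:7]1=[C:6](OC)[C@H:4]([Si](C)(C)C)[C:2]1=O>>CO[C:7](/[C:6](OC)=[CH:4]\[Si](C)(C)C)=[C:2]=O`. C2-C4 breaks, C2-C7 and C6-C4 each rise to a double bond, and C7-C6 drops to a single bond. The step drawn here, read from left to right, is an electrocyclic ring opening of a cyclobutenone to a vinylketene.

The forecaster reasoned that the cost of opening would lie in twisting the breaking bond and in building ketene character at C2. It expected the trimethylsilyl group to ease the opening because its carbon-silicon bond should feed the developing orbital at C4. The methoxy group on C7 should oppose that help because it would push electron density toward the ketene. The forecaster concluded that the barrier would reflect both effects. The forecaster expected the open form to lie above the closed ring. It reasoned that the gain from opening the ring would be offset by trading a conjugated carbonyl for a ketene. It judged a ketene bearing a methoxy group less favourable than an alkyl ketene, and it thought the new diene would gain limited conjugation.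

Energies are given in electronic energy at ωB97M-V/def2-TZVP//B3LYP-D3(BJ)/def2-SVP in the gas phase, unless something else is named, and a barrier is counted from the reactant at its lowest located minimum. The calculation finds a 26.7 kcal/mol barrier in electronic energy above the reactant at its lowest located minimum at ωB97M-V/def2-TZVP//B3LYP-D3(BJ)/def2-SVP in the gas phase. The blind forecast of 27.0 kcal/mol for the barrier in electronic energy above the reactant at its lowest located minimum at ωB97M-V/def2-TZVP//B3LYP-D3(BJ)/def2-SVP in the gas phase came out 0.3 kcal/mol too high, which counts as a hit.

The first correction to the bare electronic energy is vibrational, and the saddle point then stands at a 25.5 kcal/mol barrier in electronic energy with zero-point energy above the reactant at its lowest located minimum at ωB97M-V/def2-TZVP//B3LYP-D3(BJ)/def2-SVP in the gas phase. The enthalpy of activation is the enthalpy of the saddle point minus that of the reactant, with zero-point energy and thermal motion counted in. Its value here is a 25.2 kcal/mol barrier in enthalpy above the reactant at its lowest located minimum at ωB97M-V/def2-TZVP//B3LYP-D3(BJ)/def2-SVP in the gas phase. The harmonic treatment of free energy yields a 26.4 kcal/mol barrier in free energy (harmonic, 1 atm) above the reactant at its lowest located minimum at ωB97M-V/def2-TZVP//B3LYP-D3(BJ)/def2-SVP in the gas phase. Treating the low modes separately yields a 25.9 kcal/mol barrier in free energy (low modes after Grimme, 1 atm) above the reactant at its lowest located minimum at ωB97M-V/def2-TZVP//B3LYP-D3(BJ)/def2-SVP in the gas phase. A change of standard state brings a 26.4 kcal/mol barrier in free energy (harmonic, 1 M) above the reactant at its lowest located minimum at ωB97M-V/def2-TZVP//B3LYP-D3(BJ)/def2-SVP in the gas phase. Its counterpart with the low modes treated separately is a 25.9 kcal/mol barrier in free energy (low modes after Grimme, 1 M) above the reactant at its lowest located minimum at ωB97M-V/def2-TZVP//B3LYP-D3(BJ)/def2-SVP in the gas phase.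

The same structures can also be scored by other methods. On the geometries optimised at B3LYP-D3(BJ)/def2-SVP, the saddle point's and those of the minima on both sides, the barrier in electronic energy above the reactant at its lowest located minimum in the gas phase comes to 23.6 kcal/mol at B3LYP-D3(BJ)/def2-SVP, 21.4 kcal/mol at B3LYP-D3(BJ)/def2-TZVP, 26.6 kcal/mol at M06-2X/def2-TZVP and 26.7 kcal/mol at ωB97M-V/def2-TZVP. Staying with one functional, going from B3LYP-D3(BJ)/def2-SVP to B3LYP-D3(BJ)/def2-TZVP//B3LYP-D3(BJ)/def2-SVP, in electronic energy in the gas phase, lowers the barrier, counted from the reactant at its lowest located minimum, by 2.2 kcal/mol. Changing the functional as well, going from B3LYP-D3(BJ)/def2-SVP to M06-2X/def2-TZVP//B3LYP-D3(BJ)/def2-SVP, in electronic energy in the gas phase, raises the barrier, counted from the reactant at its lowest located minimum, by 2.9 kcal/mol.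

Continuum solvent comes last: going from the gas phase to a conductor-like polarizable continuum model of acetonitrile at B3LYP-D3(BJ)/def2-SVP, in electronic energy, raises the barrier, counted from the reactant at its lowest located minimum, by 1.2 kcal/mol. Likewise, going from the gas phase to the SMD (solvation model based on density) continuum model of acetonitrile at B3LYP-D3(BJ)/def2-SVP, in electronic energy, raises the barrier, counted from the reactant at its lowest located minimum, by 1.2 kcal/mol. For the other solvent, going from the gas phase to a conductor-like polarizable continuum model of toluene at B3LYP-D3(BJ)/def2-SVP, in electronic energy, moves the barrier, counted from the reactant at its lowest located minimum, by 0.7 kcal/mol, which counts as about the same, and going from the gas phase to the SMD (solvation model based on density) continuum model of toluene at B3LYP-D3(BJ)/def2-SVP, in electronic energy, moves the barrier, counted from the reactant at its lowest located minimum, by 0.9 kcal/mol, which counts as about the same.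

The step leads to the open vinylketene `COC(=C=O)/C(=C\[Si](C)(C)C)OC`. The path closes with a reaction energy in electronic energy between the minima at the two ends of the path at ωB97M-V/def2-TZVP//B3LYP-D3(BJ)/def2-SVP in the gas phase that comes to 19.0 kcal/mol. The optimisation method has a reaction energy in electronic energy between the minima at the two ends of the path at B3LYP-D3(BJ)/def2-SVP in the gas phase that comes to 17.3 kcal/mol. A further figure is a reaction energy in electronic energy between the separate, relaxed molecules of the two sides at ωB97M-V/def2-TZVP//B3LYP-D3(BJ)/def2-SVP in the gas phase that comes to 12.6 kcal/mol. The blind forecast of 6.0 kcal/mol for the reaction energy in electronic energy between the separate, relaxed molecules of the two sides at ωB97M-V/def2-TZVP//B3LYP-D3(BJ)/def2-SVP in the gas phase came out 6.6 kcal/mol too low.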